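Two bonds change in `C1CN2[C@H]1[C@@H:6]2[C:3]#[N:8]>>C1CN2[C@H]1[C@@H:6]2[N+:8]#[C-:3]`. C3-C6 breaks and N8-C6 forms, so the cyano group of `[N:8]#[C:3][C@H:6]1[C@H]2CCN21` turns round on its carbon C6 and ends up attached through nitrogen in `[C-:3]#[N+:8][C@H:6]1[C@H]2CCN21`. C3 and N8 stay joined to one another throughout. C6 is an atom of the small ring that holds the bridgehead nitrogen, and the drawings leave that bicyclic frame as it was. Which other reactions change the same two bonds?

The class is defined by the bonds that form and break (N8-C6 forms, and C3-C6 breaks), by one reactant molecule and by the data set of Grambow, Pattanaik and Green, computed anew at B3LYP-D3(BJ)/def2-SVP; nothing else is shared by rule. The numbers of the class are counted over 49 of the reactions of this class from the data set of Grambow, Pattanaik and Green that we have computed anew, drawn by lot, each with a path of our own that joins its two ends.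

With such a set at hand, the question of geometry can be put before anything is worked out for this molecule. At the saddle point C6, C3 and N8 make up a ring of three atoms, in which C6 holds on to one end of the migrating group and reaches for the other. How long are these two contacts in the set? For the bond to nitrogen the count gives a median N8-C6 length of 1.85 Å at the transition states of the class, with a 90th-percentile N8-C6 length of 2.04 Å. For the bond to carbon it gives a median C3-C6 length of 1.80 Å, with a 10th-percentile C3-C6 length of 1.69 Å.

What do these medians say for the present molecule, and where does its own saddle point lie? The optimised transition state has 1.79 Å for N8-C6 and 1.73 Å for C3-C6 at the transition state. On the nitrogen side, the class card's estimate of 1.85 Å for N8-C6 at the transition state, made without this reaction, came out 0.06 Å too long. On the carbon side, the class card's estimate of 1.80 Å for C3-C6 at the transition state, made without this reaction, came out 0.07 Å too long. As for the place of this point along the path, the saddle point is central.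

Now the height. One convention comes before the energies: unless something else is named, an energy here is an electronic energy at ωB97M-V/def2-TZVP on geometries from B3LYP-D3(BJ)/def2-SVP in the gas phase, and a barrier is counted from the minimum at the reactant end of the path.

What does the set offer as an anchor? The counted reactions yield a median barrier of the class of 58.4 kcal/mol in electronic energy above the minimum at the reactant end of the path. It is a median, and it is not this reaction's barrier. Toward the bottom of the spread stands a 10th-percentile barrier of the class of 50.4 kcal/mol.

How does that anchor serve when it is carried over to this molecule? Here the class card's estimate of 58.4 kcal/mol for the barrier in electronic energy above the minimum at the reactant end of the path at ωB97M-V/def2-TZVP//B3LYP-D3(BJ)/def2-SVP in the gas phase, made without this reaction, came out 1.0 kcal/mol too high. How far such a carried-over median strays across the counted reactions is told by a mean absolute error of 6.3 kcal/mol for the card's own estimate of the barrier in electronic energy (the median of the other members), each member left out in turn.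

What does the molecule's own path show, then? From the nitrile minimum to the three-atom ring the calculation finds a barrier of 57.4 kcal/mol in electronic energy above the minimum at the reactant end of the path at ωB97M-V/def2-TZVP//B3LYP-D3(BJ)/def2-SVP in the gas phase. And where does the isocyanide end up relative to the nitrile? Between the two minima lies a reaction energy of 19.1 kcal/mol in electronic energy between the minima at the two ends of the path at ωB97M-V/def2-TZVP//B3LYP-D3(BJ)/def2-SVP in the gas phase.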